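`C[C:2](=O)[N:7](C)/[CH:8]=[N:4]/c1cccc(C#N)c1`

Start with what you can read off the drawing. N7 carries a methyl group and the acetyl group, whose carbonyl carbon is C2. N4 carries the ring with the cyano group, and C8 stands between the two nitrogens, doubly bonded to N4. Here is the step as drawn: `C[C:2](=O)[N:7](C)/[CH:8]=[N:4]/c1cccc(C#N)c1>>C[C:2](=O)[N:4](c1cccc(C#N)c1)/[CH:8]=[N:7]/C`.

As drawn, from left to right, this step is a 1,3-shift of an acyl group between the two nitrogens of an amidine.

What has to change? C2-N4 forms and C2-N7 breaks. N7-C8 rises to a double bond, and C8-N4 drops to a single bond.

What would you guess before any calculation? The forecaster pictured C2 bonded to both nitrogens at once in a cyclic transition state. It reasoned that C2 would have to become nearly tetrahedral. The forecaster argued that the cyanophenyl ring should make N4 a less willing nucleophile. It also expected N7 to be a poor leaving group because its lone pair would be tied up with the carbonyl. For the overall energy, the forecaster judged the two sides closely matched, with one amide exchanged for another and one imine for another. It reasoned, mistakenly, that the acyl group should sit slightly better on the nitrogen with the more withdrawing substituent, when in fact such a substituent competes for the lone pair and weakens amide resonance. The forecaster concluded that the product should lie slightly below the reactant.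

So how high is the climb? Let's fix the terms first: energies are given in electronic energy at ωB97M-V/def2-TZVP//B3LYP-D3(BJ)/def2-SVP in the gas phase, unless something else is named, and a barrier is counted from the reactant at its lowest located minimum. For this saddle point, the calculation gives a 40.6 kcal/mol barrier in electronic energy above the reactant at its lowest located minimum at ωB97M-V/def2-TZVP//B3LYP-D3(BJ)/def2-SVP in the gas phase.

The blind forecast of 30.0 kcal/mol for the barrier in electronic energy above the reactant at its lowest located minimum at ωB97M-V/def2-TZVP//B3LYP-D3(BJ)/def2-SVP in the gas phase lies 10.6 kcal/mol under the calculated value.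

Can you count from anywhere else? The minimum at the reactant end of the path is a starting point of its own, and from there you get a 37.9 kcal/mol barrier in electronic energy above the minimum at the reactant end of the path at ωB97M-V/def2-TZVP//B3LYP-D3(BJ)/def2-SVP in the gas phase.

Now keep the structures and change the level: with the saddle point and the minima on both sides kept as optimised at B3LYP-D3(BJ)/def2-SVP, the barrier in electronic energy above the reactant at its lowest located minimum in the gas phase comes to 39.1 kcal/mol at B3LYP-D3(BJ)/def2-SVP, 43.0 kcal/mol at M06-2X/6-31G(d), 42.2 kcal/mol at M06-2X/def2-TZVP and 40.6 kcal/mol at ωB97M-V/def2-TZVP. How far do the other levels sit from the geometry's own?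

Set against B3LYP-D3(BJ)/def2-SVP, M06-2X/6-31G(d)//B3LYP-D3(BJ)/def2-SVP raises the barrier, counted from the reactant at its lowest located minimum, by 3.9 kcal/mol, both in electronic energy in the gas phase.

Set against B3LYP-D3(BJ)/def2-SVP, M06-2X/def2-TZVP//B3LYP-D3(BJ)/def2-SVP raises the barrier, counted from the reactant at its lowest located minimum, by 3.1 kcal/mol, both in electronic energy in the gas phase.

And where does the step lead? The calculation finds a reaction energy in electronic energy between the separate, relaxed molecules of the two sides at ωB97M-V/def2-TZVP//B3LYP-D3(BJ)/def2-SVP in the gas phase that comes to 5.0 kcal/mol.

The blind forecast of -1.0 kcal/mol for the reaction energy in electronic energy between the separate, relaxed molecules of the two sides at ωB97M-V/def2-TZVP//B3LYP-D3(BJ)/def2-SVP in the gas phase lies 6.0 kcal/mol under the calculated value.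

The path shows a reaction energy in electronic energy between the minima at the two ends of the path at ωB97M-V/def2-TZVP//B3LYP-D3(BJ)/def2-SVP in the gas phase that comes to 5.7 kcal/mol.

The geometry's own level shows a reaction energy in electronic energy between the minima at the two ends of the path at B3LYP-D3(BJ)/def2-SVP in the gas phase that comes to 6.6 kcal/mol.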